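The chloro member: `C[C@H:2](Cl)[C:8](=O)[N:7]=[N+:4]=[N-:3]>>C[C@H:2](Cl)[N:7]=[C:8]=O.[N:4]#[N:3]`. The methoxycarbonyl member: `COC(=O)[C@H:2](C)[C:8](=O)[N:7]=[N+:4]=[N-:3]>>COC(=O)[C@H:2](C)[N:7]=[C:8]=O.[N:4]#[N:3]`. The pair shown is made of two reactions of a single class: from left to right as drawn, a Curtius rearrangement each time.

Same in both reactions: one molecule on the left-hand side, built on the chain C2, C8, N7, N4, N3. C8 is a carbonyl carbon bonded to C2 and to N7, while N7, N4 and N3 make up the azide unit, with a positive formal charge on N4 and a negative one on N3. C2 carries a methyl group and a hydrogen in each member. The right-hand side holds two molecules each time: an isocyanate, with N7 bonded to C2 and to C8, and a nitrogen molecule made of N4 and N3. New on the right-hand side: the single bond C2-N7. Gone from the left-hand side: C2-C8 and N7-N4. C8-N7, single as drawn on the left, rises to a double bond. N4-N3, double as drawn on the left, is a triple bond on the right. One group is changed: the chloro member has a chlorine atom on C2, and the methoxycarbonyl member has a methoxycarbonyl group there, bonded through its carbonyl carbon. On both sides of each reaction that group stands directly on C2, an atom whose bonds change.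

The four numbers rest on the structures optimised in the gas phase; what is compared throughout is the electronic reaction energy at B3LYP-D3(BJ)/def2-SVP; one definition serves both members: right-hand side less left-hand side, taken between the separate, relaxed molecules of the two sides; a difference of 1.0 kcal/mol or less is too close to call; above that, the lower reaction energy is the more negative or less positive one. In the gas phase the reaction energy of the chloro member is -46.8 kcal/mol and that of the methoxycarbonyl member -45.2 kcal/mol; the two differ by 1.6 kcal/mol, with the chloro member the lower. In a conductor-like polarizable continuum model of acetonitrile the chloro member shows a reaction energy of -45.7 kcal/mol, the methoxycarbonyl member one of -44.9 kcal/mol; neither is named as the lower, since 0.8 kcal/mol is too close to call. Run the methoxycarbonyl member's reaction forwards and the chloro member's backwards, on paper: the energy of that exchange is the methoxycarbonyl member's reaction energy less the chloro member's. The step from the gas phase to the conductor-like model of acetonitrile changes the reaction energy of the chloro member by +1.1 kcal/mol and that of the methoxycarbonyl member by +0.3 kcal/mol; the difference between the two changes by 0.8 kcal/mol, from +1.6 kcal/mol to +0.8 kcal/mol. For this class the count runs over 297 pairs, which draw on 203 reactions: a pair's difference changes by a median of 0.4 kcal/mol, against 0.6 kcal/mol for a reaction energy alone, both as sizes; in eight pairs out of ten the change is 0.9 kcal/mol or less; a lower member can be named in the gas phase in 148 pairs: in the conductor-like model of acetonitrile the same member is lower in 124, the other in none, and the call is too close in 24; this pair is part of that count. For a pair of the class that was not counted, take the difference in the conductor-like model of acetonitrile to be its value in the gas phase: within 0.9 kcal/mol of that value eight times out of ten; in 124 of the 148 ranked pairs the lower member stays the same; one reaction energy alone shifts by 0.6 kcal/mol in the median, more than the 0.4 kcal/mol of a difference but short of double; the counts compare one setting with the other and give no verdict on the continuum model. In this pair the difference changes by 0.8 kcal/mol, within the rule's 0.9 kcal/mol; the ranking that can be given in the gas phase, with the chloro member lower, is too close to call in the conductor-like model of acetonitrile.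

How often such an estimate holds was counted on some computed cases of the class; for further cases it may hold less often.

B3LYP-D3(BJ)/def2-SVP puts the gas-phase reaction energies too high: on the same geometries ωB97M-V/def2-TZVP gives -55.7 kcal/mol for the chloro member and -54.7 kcal/mol for the methoxycarbonyl member.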